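Notes to self on furan plus the fluoroquinone, exo path. Start with what is drawn. In `o1[cH:2][cH:1][cH:5][cH:6]1` the reacting ends C2 and C6 are the two carbons next to the ring oxygen, and C1 and C5 lie between them. In `O=C1C=C(F)C(=O)[CH:9]=[CH:4]1` C4 and C9 are joined by a double bond, each of them sits next to a carbonyl group, and the fluorine stands on the other double bond of that ring. The new bonds C2-C4 and C6-C9 form. C2-C1 and C5-C6 each drop to a single bond, as does C4-C9, while C1-C5 rises to a double bond. The reacting atoms make a ring of six atoms at the saddle point, and the product is `O=C1C=C(F)C(=O)[C@H:9]2[C@@H:4]1[C@@H:2]1[CH:1]=[CH:5][C@H:6]2O1`, with the oxygen bridging C2 and C6.

What would one expect from the structures alone? The forecaster reasoned that furan has to give up the stabilization of its ring on the way, which should push the barrier up and should leave the reaction only weakly energy-releasing. It argued that the two carbonyl groups next to C4 and C9 should pull the barrier down, and that the fluorine should help by drawing electron density out of the quinone ring. The forecaster concluded that the two new carbon-carbon bonds should still outweigh what furan gives up.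

Convention for everything below: the level is ωB97M-V/def2-TZVP//B3LYP-D3(BJ)/def2-SVP in the gas phase and the energies are given in electronic energy, unless something else is named; a barrier is counted from the separated molecules. The saddle point then stands at a barrier in electronic energy above the separated molecules at ωB97M-V/def2-TZVP//B3LYP-D3(BJ)/def2-SVP in the gas phase that comes to 14.6 kcal/mol. The blind forecast of 15.0 kcal/mol for the barrier in electronic energy above the separated molecules at ωB97M-V/def2-TZVP//B3LYP-D3(BJ)/def2-SVP in the gas phase came out 0.4 kcal/mol too high, which counts as a hit. For the two sides of the equation the computed result is a reaction energy of -12.3 kcal/mol in electronic energy between the separate, relaxed molecules of the two sides at ωB97M-V/def2-TZVP//B3LYP-D3(BJ)/def2-SVP in the gas phase. On that energy balance: the blind forecast of -10.0 kcal/mol for the reaction energy in electronic energy between the separate, relaxed molecules of the two sides at ωB97M-V/def2-TZVP//B3LYP-D3(BJ)/def2-SVP in the gas phase came out 2.3 kcal/mol too high.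

Now the kinds of energy. With the vibrational ground level included, going from electronic energy to electronic energy with zero-point energy at B3LYP-D3(BJ)/def2-SVP in the gas phase raises the barrier, counted from the separated molecules, by 1.2 kcal/mol. Next step along, going from electronic energy to enthalpy at B3LYP-D3(BJ)/def2-SVP in the gas phase moves the barrier, counted from the separated molecules, by 0.6 kcal/mol, which counts as about the same. The free energy is a different number: the same saddle point has a barrier in free energy (harmonic, 1 atm) above the separated molecules at ωB97M-V/def2-TZVP//B3LYP-D3(BJ)/def2-SVP in the gas phase that comes to 28.6 kcal/mol. Reminder on the Grimme treatment of low modes: every vibration gets an entropy between that of a harmonic oscillator and that of a free rotor, closer to the rotor the softer the vibration is, while zero-point energy and enthalpy stay harmonic. Treated that way, there is a barrier in free energy (low modes after Grimme, 1 atm) above the separated molecules at ωB97M-V/def2-TZVP//B3LYP-D3(BJ)/def2-SVP in the gas phase that comes to 29.0 kcal/mol. Changing the standard state as well leaves a barrier in free energy (low modes after Grimme, 1 M) above the separated molecules at ωB97M-V/def2-TZVP//B3LYP-D3(BJ)/def2-SVP in the gas phase that comes to 27.1 kcal/mol.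

Last point, where the count starts. The two partners form a complex, and from there the calculation has a barrier in electronic energy above the complex of the two partners at ωB97M-V/def2-TZVP//B3LYP-D3(BJ)/def2-SVP in the gas phase that comes to 21.0 kcal/mol. In free energy the same zero means a barrier in free energy (harmonic, 1 atm) above the complex of the two partners at ωB97M-V/def2-TZVP//B3LYP-D3(BJ)/def2-SVP in the gas phase that comes to 23.9 kcal/mol. At the level of the geometry, counted from the complex of the two partners the barrier in electronic energy at B3LYP-D3(BJ)/def2-SVP in the gas phase is 8.4 kcal/mol higher than counted from the separated molecules. One caution: in a basis of this size each partner borrows the other's basis functions once the two are close, which lowers the complex and the transition state by a few kcal/mol against the separated molecules (basis-set superposition).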